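`C[n:2]1[n:1][c:7](-c2ccc(Br)cc2)[o:9][c:5]1=O`

Two bonds have to break and none has to form, C7-O9 and N2-C5, in `C[n:2]1[n:1][c:7](-c2ccc(Br)cc2)[o:9][c:5]1=O>>C[N-:2][N+:1]#[C:7]c1ccc(Br)cc1.O=[C:5]=[O:9]`. As drawn, from left to right, this step is a loss of carbon dioxide from a 1,3,4-oxadiazol-2(3H)-one to a nitrile imine. The starting material is a five-membered ring. In it, N2 carries the methyl group, C7 carries the bromophenyl group, and C5 carries the carbonyl oxygen. C5 and O9 leave as `O=C=O`. What stays behind is `C[N-:2][N+:1]#[C:7]c1ccc(Br)cc1`, drawn with a negative charge on N2, a positive charge on N1 and a triple bond between N1 and C7.

When a colleague asks me for the barrier of a step like this, several questions come up. How high is the saddle point on the bare energy scale? How does that figure move as I bring in zero-point energy, heat terms and free energy? Does the treatment of low modes or the standard state change it? Where does the count begin, and where does the step end up?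

To put figures on this, the level is ωB97M-V/def2-TZVP//B3LYP-D3(BJ)/def2-SVP in the gas phase and the energies are given in electronic energy, unless something else is named; a barrier is counted from the reactant at its lowest located minimum. The bare climb from the ring compound is a barrier in electronic energy above the reactant at its lowest located minimum at ωB97M-V/def2-TZVP//B3LYP-D3(BJ)/def2-SVP in the gas phase that comes to 61.4 kcal/mol.

Zero-point energy is the first correction I look at. Going from electronic energy to electronic energy with zero-point energy at B3LYP-D3(BJ)/def2-SVP in the gas phase lowers the barrier, counted from the reactant at its lowest located minimum, by 3.2 kcal/mol. With that term in place, the step has a barrier in electronic energy with zero-point energy above the reactant at its lowest located minimum at ωB97M-V/def2-TZVP//B3LYP-D3(BJ)/def2-SVP in the gas phase that comes to 58.2 kcal/mol.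

Next comes heat. The enthalpy of activation is the difference in heat content between the saddle point and the starting material, taken at constant pressure. Going from electronic energy to enthalpy at B3LYP-D3(BJ)/def2-SVP in the gas phase lowers the barrier, counted from the reactant at its lowest located minimum, by 2.5 kcal/mol. The step then has a barrier in enthalpy above the reactant at its lowest located minimum at ωB97M-V/def2-TZVP//B3LYP-D3(BJ)/def2-SVP in the gas phase that comes to 58.9 kcal/mol.

Going from electronic energy to free energy (harmonic, 1 atm) at B3LYP-D3(BJ)/def2-SVP in the gas phase lowers the barrier, counted from the reactant at its lowest located minimum, by 4.7 kcal/mol. That gives a barrier in free energy (harmonic, 1 atm) above the reactant at its lowest located minimum at ωB97M-V/def2-TZVP//B3LYP-D3(BJ)/def2-SVP in the gas phase that comes to 56.7 kcal/mol.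

The low modes can be handled another way. Going from electronic energy to free energy (low modes after Grimme, 1 atm) at B3LYP-D3(BJ)/def2-SVP in the gas phase lowers the barrier, counted from the reactant at its lowest located minimum, by 4.1 kcal/mol. On that footing the step has a barrier in free energy (low modes after Grimme, 1 atm) above the reactant at its lowest located minimum at ωB97M-V/def2-TZVP//B3LYP-D3(BJ)/def2-SVP in the gas phase that comes to 57.3 kcal/mol.

The standard state is the last switch to try. With the harmonic treatment, the step has a barrier in free energy (harmonic, 1 M) above the reactant at its lowest located minimum at ωB97M-V/def2-TZVP//B3LYP-D3(BJ)/def2-SVP in the gas phase that comes to 56.7 kcal/mol. With the Grimme treatment, it has a barrier in free energy (low modes after Grimme, 1 M) above the reactant at its lowest located minimum at ωB97M-V/def2-TZVP//B3LYP-D3(BJ)/def2-SVP in the gas phase that comes to 57.3 kcal/mol.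

That leaves the starting point of the count. A single molecule enters this step, so the count begins at that molecule. The minimum at the reactant end of the path is a starting point of its own, and from there the climb is a barrier in electronic energy above the minimum at the reactant end of the path at ωB97M-V/def2-TZVP//B3LYP-D3(BJ)/def2-SVP in the gas phase that comes to 61.4 kcal/mol.

Now to where the step leads. The step has a reaction energy in electronic energy between the minima at the two ends of the path at ωB97M-V/def2-TZVP//B3LYP-D3(BJ)/def2-SVP in the gas phase that comes to 49.2 kcal/mol. It also has a reaction energy in electronic energy between the minima at the two ends of the path at B3LYP-D3(BJ)/def2-SVP in the gas phase that comes to 42.9 kcal/mol.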